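The structure is `O=c1c(NC(c2ccc(c(CC=C(C)C)c2)O)=O)c(O)c2c(c(c([O:10][C@H:12]3[C@@H:8]([C@@H:4]([C@H:1]([C:7]([CH3:6])([CH3:5])[O:2]3)[OH:9])[OH:11])[OH:3])cc2)C)o1`. At one end a prenyl chain sits on a phenol ring, whose carbonyl group leads through an amide link to a coumarin core bearing a hydroxyl and a methyl group. From the aromatic part of that core, O10 runs to C12 of a sugar ring closed through O2, and that ring, C12-C8-C4-C1-C7-O2, is the moving part. The motion is a tetrahydropyran ring passing out of its chair. The chair is the one in which O10 on C12 is axial, O3 on C8 is axial, O11 on C4 is equatorial, O9 on C1 is equatorial, C6 on C7 is axial and C5 on C7 is equatorial. The path starts from this chair, which need not be the lower one. The source of the structures and energies is OrbMol v2, which is a neural network potential. From the chair the ring moves to a twist-boat.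

Given only the drawing and the motion, the forecaster first saw a clear strain in the starting chair: axial methyl C6 lay on the same face as axial O10, across O2, and any puckering that splayed them apart gave energy back. Against this it weighed what the chair enjoyed, namely the alignment of the lone pairs of O2 with the bond to axial O10 and a tidy chain of hydrogen bonds among hydroxyls O3, O11 and O9 in the gas phase. Twisting, it reasoned, partly lost that alignment and forced eclipsing around C8-C4 and C4-C1, while the turn of O10 and O3 toward a gauche relation cost little. It judged that neighbouring hydroxyls re-formed hydrogen bonds in the twist-boat, leaving only part of the network lost, and that the coumarin merely swung far away. It then began from the usual figures for a ring with a single oxygen, trimmed both the barrier and the twist-boat energy for the relieved contact between methyl and oxygen, and added a little back for the lost hydrogen bonding and alignment.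

Gas-phase electronic energy is meant, measured from the starting minimum, where nothing else is named. The computation shows a barrier of 6.8 kcal/mol in electronic energy. The path was traced from one starting conformer. On the barrier in electronic energy the forecaster offered 9.0 kcal/mol, which is 2.2 kcal/mol too high. The climb also carries a barrier of 6.5 kcal/mol in free energy at 298 K, low modes treated after Grimme. The step ends 2.2 kcal/mol above its start in electronic energy. The forecast of 4.0 kcal/mol for the end minus the start in electronic energy came out 1.8 kcal/mol too high. In free energy at 298 K the end lies at 1.6 kcal/mol against the start. The twist-boat faces a barrier of 4.6 kcal/mol in electronic energy for the way back. The potential aims to copy ωB97M-V/def2-TZVPD. The ring's puckering amplitude goes from 0.52 Å in the chair to 0.57 Å at the top of the barrier and to 0.78 Å in the twist-boat. This is the first leg of a ring inversion; the way on to the other chair was not computed.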